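Notes to self on a vinyl shift. What the forecaster could see: the two drawn structures, the list of bonds that change, the level and the medium. What it could not see: any length, bond order or energy from the calculation.

The structures themselves. The reactant is `C=[CH:1][C:3](C)(N)/[C:5](C)=[N:4]/C` and the product is `C=[CH:1][N:4](C)/[C:5](C)=[C:3](\C)N`, one molecule on each side. C1 is the inner carbon of the vinyl group. In the reactant it is bonded to C3, which also carries a methyl group, an amino group and C5. C5 carries a methyl group and a double bond to N4, and N4 has its own methyl group. Between the two pictures C3-C1 breaks and N4-C1 forms. N4-C5 drops to a single bond, and C5-C3 rises to a double bond. The reacting atoms C1, C3, C5 and N4 make a ring of four atoms at the saddle point.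

Now the forecast. The forecaster reasoned that a carbon shifting over a three-atom unit gets no orbital help of the kind a six-atom cycle gives, so the old bond would have to stretch before the new one gained much strength. It expected barriers of this kind to be high. The forecaster thought two things would soften that. It reasoned that the amino group on C3 could donate into C3 as C3-C1 loosened, which should reduce the cost of breaking the carbon-carbon bond. The forecaster judged the product to be the more stable arrangement, and it expected that energy release to pull the transition state toward an intermediate geometry. It therefore expected both partial bonds to be stretched and alike in length, and it expected the barrier to sit below that of an unassisted shift.

Geometry of the saddle point next. The calculation gives 1.93 Å for C3-C1 and 1.51 Å for N4-C1 at the transition state. For what follows, bond orders are Wiberg bond orders in the IAO basis and charges are IAO charges, at B3LYP-D3(BJ)/def2-SVP on the data set's geometries. The migrating carbon's two bonds come out with a C3-C1 bond order of 0.50 at the transition state and an N4-C1 bond order of 0.87. On how far each has changed: C3-C1 has made 49% of its change in bond order, and N4-C1 has made 77% of its change in bond order. Comparing the two: N4-C1 is further along than C3-C1 at the transition state. The forecaster's guess that the old bond would stretch before the new one gained much strength does not hold. As an average, the two forming and breaking bonds have made 63% of their change in bond order on average at the transition state. The backbone of the four-atom ring shows an N4-C5 bond order of 1.57 and a C5-C3 bond order of 1.06. Charges on three of the ring atoms next. The calculation gives C3 with a charge of 0.00 e, C1 with a charge of -0.03 e and N4 with a charge of -0.04 e.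

Then the energies, and the convention for them: the level is B3LYP-D3/TZVP in the gas phase and the energies are given in electronic energy, unless something else is named; a barrier is counted from the reactant as the data set optimised it on its own. The energies are the RGD1 data set's own, at B3LYP-D3/TZVP; the set assigned the saddle point to this reaction with a trained classifier and reports no path followed from it at a DFT level; bond orders and charges are ours, at B3LYP-D3(BJ)/def2-SVP on the data set's geometries. The data set lists this step in the opposite direction: the side told here as the reactant is the one that it lists as the product, and the barrier told here is counted from the data set's own energies of the saddle point and of that side. For the climb the calculation gives a barrier in electronic energy at B3LYP-D3/TZVP in the gas phase (above the reactant as the data set optimised it on its own) that comes to 65.9 kcal/mol. Between the two sides it gives a -0.7 kcal/mol reaction energy in electronic energy at B3LYP-D3/TZVP in the gas phase (between the molecules of the two sides, each as the data set optimised it on its own). For the way back it gives a 66.5 kcal/mol reverse barrier in electronic energy at B3LYP-D3/TZVP in the gas phase (above the product as the data set optimised it on its own).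

Verdicts, item by item. On the breaking bond: the blind forecast of 2.15 Å for C3-C1 at the transition state was 0.22 Å too long. On the forming bond: the forecast of 2.10 Å for N4-C1 was 0.59 Å too long. On the position of the saddle point: the blind forecast that the transition state would be central does not hold: this is a late transition state. On the barrier: the blind forecast of 40.0 kcal/mol for the barrier in electronic energy at B3LYP-D3/TZVP in the gas phase (above the reactant as the data set optimised it on its own) was 25.9 kcal/mol too low.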